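The case is a single step between two small molecules, `C[C-:3](C)/[NH+:5]=[N:2]\N` and `O[CH3:4]`, giving `C[C:3](C)([NH:5][NH:2]N)[CH2:4]O`. As drawn, C3 in the first partner carries a formal negative charge and two methyl groups, and it is bonded to N5. N5 carries one hydrogen and a formal positive charge, and it is drawn with a double bond to N2. N2 in turn bears an amino group. The second partner is methanol: C4 holds the hydroxyl group and three hydrogens, of which H4 is the one that moves.

Comparing the two sides of the equation shows what has to happen. The bond C3-C4 forms, which places a hydroxymethyl group on the carbon that already has two methyl groups. The bond C4-H4 breaks and the bond N2-H4 forms, so the hydrogen passes from the carbon of methanol to the nitrogen next to the amino group. In the product no formal charges remain, and the three nitrogen atoms make a chain of single bonds.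

The drawing leaves several matters open. Where on the path does the transition state lie? How high is it? Does the path have one stage or several? Which of the two new bonds has come further at the saddle point?

Two conventions are needed to read what comes next: bond orders are Wiberg bond orders in the IAO basis, and barriers are counted from the complex of the two partners; unless something else is named they are given in electronic energy, in the gas phase, at B3LYP-D3(BJ)/def2-SVP.

Following the path from the reactant end, the hydrogen between C4 and N2 is the thing to look at, along with the distance between the two carbon atoms. In the calculation, at 26% of the stretch of the path in which the bonds change the electronic energy at B3LYP-D3(BJ)/def2-SVP in the gas phase is 46.1 kcal/mol above the complex of the two partners, with C3-C4 at 2.69 Å (bond order 0.26), N2-H4 at 1.27 Å (0.45), C4-H4 at 1.40 Å (0.49). As for the saddle point itself, the transition state lies at 27% of the stretch of the path in which the bonds change. The computed climb is a 46.3 kcal/mol barrier in electronic energy above the complex of the two partners at B3LYP-D3(BJ)/def2-SVP in the gas phase. A single-point energy on the same geometries yields a 47.7 kcal/mol barrier in electronic energy above the complex of the two partners at ωB97M-V/def2-TZVP//B3LYP-D3(BJ)/def2-SVP in the gas phase.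

On the question of the two new bonds, N2-H4 is further along than C3-C4 at the transition state. On its position, judged by how far the bond changes have come, the transition state is central. On the shape of the profile, the path has a single stage.

Beyond the saddle point, what remains to be looked at is the carbon-carbon contact and whatever is left of the link between H4 and the carbon it came from. Toward the product end, at 75% of the stretch of the path in which the bonds change the electronic energy at B3LYP-D3(BJ)/def2-SVP in the gas phase is 23.8 kcal/mol above the complex of the two partners, with C3-C4 at 2.22 Å (bond order 0.72), N2-H4 at 1.01 Å (0.88), C4-H4 at 2.02 Å (0.04).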